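Student: How close can someone come to the barrier and the transition state of this step from the drawing alone: `Fc1ccccc1[C:1](=[O:9])/[CH:4]=[C:2](/C(F)(F)F)[O:5][SiH3:3]>>Fc1ccccc1/[C:1]([O:9][SiH3:3])=[CH:4]/[C:2](C(F)(F)F)=[O:5]`?

Tutor: Begin with what the forecaster could see, and what not. The forecaster had the two structures, the bonds that change, the level, the medium and the question in front of it. It had no number of the calculation, no energy and no distance.

Now read the drawing as it stood. On the left, Si3 sits on O5. O5 is bonded to C2, C2 bears the trifluoromethyl group, and C2 is joined by a double bond to C4. C4 is bonded to C1, and C1 bears the fluorinated aryl ring and the carbonyl oxygen O9. On the right, Si3 sits on O9, and the double bonds of the chain have moved. O9-Si3 forms and O5-Si3 breaks. C1-C4 rises to a double bond and C2-O5 rises to a double bond. O9-C1 drops to a single bond and C4-C2 drops to a single bond.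

As drawn, from left to right, this step is a 1,5-shift of a silyl group between the two oxygens of a silyl enol ether of a 1,3-dicarbonyl compound.

From these structures the forecaster reasoned that silicon would readily expand its coordination. The forecaster pictured a pentacoordinate silicon bonded to both oxygens at once. The forecaster assumed that the geometry of the reactant would already hold O9 close to silicon. The atoms would then have to move only slightly. It concluded that the shift should be easy, and it guessed a figure for the barrier.

The forecaster argued that the two sides were unequal. It reasoned that a carbonyl next to the trifluoromethyl group and a silylated oxygen on the aryl-bearing C1 would give the better conjugation. It expected this asymmetry to shift the transition state toward the reactant side. It expected the O5-Si3 bond to be stretched moderately from a normal silicon-oxygen single bond. It expected the O9-Si3 bond to be somewhat longer than O5-Si3, with both longer than an ordinary silicon-oxygen bond. The forecaster concluded that the transition state would be early.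

Now we turn to the calculation, and to the height of the climb. Energies are given in electronic energy at PBE0-D3(BJ)/def2-SVP//B3LYP-D3(BJ)/def2-SVP in the gas phase, unless something else is named, and a barrier is counted from the reactant at its lowest located minimum. For this shift the calculation finds a 4.8 kcal/mol barrier in electronic energy above the reactant at its lowest located minimum at PBE0-D3(BJ)/def2-SVP//B3LYP-D3(BJ)/def2-SVP in the gas phase. The blind forecast of 17.0 kcal/mol for the barrier in electronic energy above the reactant at its lowest located minimum at PBE0-D3(BJ)/def2-SVP//B3LYP-D3(BJ)/def2-SVP in the gas phase came out 12.2 kcal/mol too high.

The two sides of the drawn equation are related by a reaction energy in electronic energy between the separate, relaxed molecules of the two sides at PBE0-D3(BJ)/def2-SVP//B3LYP-D3(BJ)/def2-SVP in the gas phase that comes to 0.9 kcal/mol.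

Next, follow the silicon itself. In the reactant, Si3 is bound at O5, and the path starts with O5-Si3 at 1.72 Å at the reactant end of the path. At the saddle point the optimised structure has O5-Si3 at 1.90 Å at the transition state. The forecast of 1.90 Å for O5-Si3 came out exactly right, which counts as a hit.

The oxygen that receives silicon ends up with O9-Si3 at 1.72 Å at the product end of the path. At the saddle point it stands as O9-Si3 at 1.91 Å at the transition state. The forecast of 2.02 Å for O9-Si3 came out 0.11 Å too long, which counts as a hit. Set side by side, O9-Si3 at the transition state, 1.91 Å, and O5-Si3, 1.90 Å, are about the same.

Bonding comes next, and charges are IAO charges and bond orders are Wiberg bond orders in the IAO basis, at B3LYP-D3(BJ)/def2-SVP. The two contacts to silicon at the saddle point carry a bond order of 0.46 for O9-Si3 at the transition state and a bond order of 0.46 for O5-Si3. The carbon chain carries a bond order of 1.29 for C1-C4 and a bond order of 1.41 for C4-C2. The two carbon-oxygen bonds carry a bond order of 1.39 for C2-O5 and a bond order of 1.39 for O9-C1.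

Three atoms are worth following by their charges. Silicon shows Si3 with a charge of 0.87 e at the reactant end of the path beside Si3 with a charge of 0.85 e at the transition state. The oxygen that silicon leaves shows O5 with a charge of -0.51 e at the reactant end of the path beside O5 with a charge of -0.45 e at the transition state. The oxygen that receives silicon shows O9 with a charge of -0.44 e at the reactant end of the path beside O9 with a charge of -0.46 e at the transition state.

Last comes the question of how far the bonds have come. O9-Si3 has covered 61% of the way to its product bond order. O5-Si3 has covered 40% of the way to its product bond order. On average the two forming and breaking bonds stand at 50% of their change in bond order. The pair also comes with a synchronicity of 0.79 at the transition state. Along the path the bonds change in one stage. As for the place of the saddle point on the path, the blind forecast that the transition state would be early does not hold: the saddle point is central.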